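In `N#C[C@@H:7]1[O:6][CH2:2][CH2:5]1>>[CH2:2]=[CH2:5].N#C[CH:7]=[O:6]`, C7-C5 and C2-O6 break, and C5-C2 and C7-O6 rise to double bonds. The bonds that change in this step: a carbon-carbon bond breaks, a carbon-oxygen bond breaks, a carbon-carbon single bond becomes a double bond and a carbon-oxygen single bond becomes a double bond; the members of its class, steps that start from one molecule, drawn from two public data sets and recomputed here, share this pattern. Of a structure only the changing bonds, and which of them have an atom in common, decide on membership; 9 non-hydrogen atoms is the largest member's size. The reactant `N#C[C@H:7]1[CH2:5][CH2:2][O:6]1` is an oxetane, a saturated ring of four atoms in which O6 is bonded to C7 and C2, and C5 is bonded to C2 and C7. C7 carries the cyano group and one hydrogen, and it is the stereocentre of the molecule. C2 and C5 are methylene carbons, each with two hydrogens and no substituent. O6 is an ether oxygen and bears no hydrogen. The two breaking bonds, C7-C5 and C2-O6, lie opposite each other in the ring and have no atom in common, and the four ring atoms end up as two pairs: C2 with C5, and C7 with O6. The step turns one molecule into two, and neither product holds a ring. The products are ethene `[CH2:2]=[CH2:5]`, whose new double bond joins two methylene ends, C2 and C5, and formyl cyanide `N#C[CH:7]=[O:6]`, whose new carbonyl group has C7 as its carbon, bearing the hydrogen and the cyano group, and O6 as its oxygen, now bonded to C7 alone. The geometries come from B3LYP-D3(BJ)/def2-SVP; the barriers, electronic energies in the gas phase, count from the minimum at the reactant end of the path. +2.9 kcal/mol: by so much this step's barrier moves from B3LYP-D3(BJ)/def2-SVP, 66.0 kcal/mol, to ωB97M-V/def2-TZVP, 68.9 kcal/mol. Eight of ten of the 99 steps of its class computed alike show a move between +1.7 kcal/mol and +5.4 kcal/mol, with a median of +3.8 kcal/mol: this step lies inside that span. For a next step of this class computed alike, add the class's median to its barrier at B3LYP-D3(BJ)/def2-SVP and allow 2.1 kcal/mol either way for the barrier at ωB97M-V/def2-TZVP: it held in eight of ten or more of these steps. This step's own barriers, 66.0 kcal/mol at B3LYP-D3(BJ)/def2-SVP and 68.9 kcal/mol at ωB97M-V/def2-TZVP, differ by 2.9 kcal/mol; with the median added the sum reads 69.8 kcal/mol and misses by 0.9 kcal/mol: within the allowance. This step belongs to the 99 steps counted.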